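Look at the step as drawn: `CC(C)(C)[c:10]1[n:8][n:7][cH:11][n:5][n:9]1.C[C:1]#[CH:2]>>CC(C)(C)[C@@:10]12[N:8]=[N:7][C@@H:11]([N:5]=[N:9]1)[CH:2]=[C:1]2C`. In the ring, C10 carries the tert-butyl group and C11 carries a hydrogen. Four nitrogens fill the other ring positions. On the alkyne, C1 carries the methyl group and C2 a hydrogen. Two bonds form, C10-C1 and C11-C2, so the two substituted carbons end up joined. As drawn, N9-N5 and N8-N7 rise to double bonds in the product.

The step drawn here, read from left to right, is a Diels-Alder reaction of an azine with an alkyne.

What would you expect from these structures alone? The forecaster reasoned that the four nitrogens would make the ring a good diene. It judged the alkyne a tight, poorly polarizable partner. The forecaster expected the tert-butyl group on C10 to stand in the way of the methyl-bearing C1 and to push the barrier up. For the overall energy, the forecaster reasoned that two new carbon-carbon sigma bonds would outweigh the lost alkyne pi bond. It expected the bicyclic frame and the quaternary carbon to take back a part of that gain.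

How high is the barrier, then? To put a number on it: unless something else is named, an energy here is an electronic energy at ωB97M-V/def2-TZVP on geometries from B3LYP-D3(BJ)/def2-SVP in the gas phase and a barrier is counted from the separated molecules. The calculation arrives at a barrier that comes to 24.4 kcal/mol in electronic energy above the separated molecules at ωB97M-V/def2-TZVP//B3LYP-D3(BJ)/def2-SVP in the gas phase. The blind forecast of 24.0 kcal/mol for the barrier in electronic energy above the separated molecules at ωB97M-V/def2-TZVP//B3LYP-D3(BJ)/def2-SVP in the gas phase lies 0.4 kcal/mol under the calculated value and counts as a hit.

But which energy do you mean? Next on the ladder comes a barrier that comes to 25.5 kcal/mol in electronic energy with zero-point energy above the separated molecules at ωB97M-V/def2-TZVP//B3LYP-D3(BJ)/def2-SVP in the gas phase. The enthalpy of activation is the heat content of the saddle point minus that of the separated molecules, with zero-point and thermal energy counted in. For this step you find a barrier that comes to 24.8 kcal/mol in enthalpy above the separated molecules at ωB97M-V/def2-TZVP//B3LYP-D3(BJ)/def2-SVP in the gas phase. One rung on stands a barrier that comes to 37.7 kcal/mol in free energy (harmonic, 1 atm) above the separated molecules at ωB97M-V/def2-TZVP//B3LYP-D3(BJ)/def2-SVP in the gas phase. Treat the low modes differently and you have a barrier that comes to 37.7 kcal/mol in free energy (low modes after Grimme, 1 atm) above the separated molecules at ωB97M-V/def2-TZVP//B3LYP-D3(BJ)/def2-SVP in the gas phase. Change the standard state and you meet a barrier that comes to 35.8 kcal/mol in free energy (harmonic, 1 M) above the separated molecules at ωB97M-V/def2-TZVP//B3LYP-D3(BJ)/def2-SVP in the gas phase. The last rung is a barrier that comes to 35.8 kcal/mol in free energy (low modes after Grimme, 1 M) above the separated molecules at ωB97M-V/def2-TZVP//B3LYP-D3(BJ)/def2-SVP in the gas phase.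

Now swap the method. Keeping the structures of the saddle point and of the minima on both sides as B3LYP-D3(BJ)/def2-SVP gave them, the barrier in electronic energy above the separated molecules in the gas phase is 19.2 kcal/mol at B3LYP-D3(BJ)/def2-SVP, 23.0 kcal/mol at M06-2X/6-311+G(d,p), 23.7 kcal/mol at ωB97X-D/6-311+G(d,p), 25.3 kcal/mol at ωB97X-D/def2-TZVP and 24.4 kcal/mol at ωB97M-V/def2-TZVP. Take the shifts one at a time. Going from B3LYP-D3(BJ)/def2-SVP to M06-2X/6-311+G(d,p)//B3LYP-D3(BJ)/def2-SVP, in electronic energy in the gas phase, raises the barrier, counted from the separated molecules, by 3.8 kcal/mol. In the same way, going from B3LYP-D3(BJ)/def2-SVP to ωB97X-D/6-311+G(d,p)//B3LYP-D3(BJ)/def2-SVP, in electronic energy in the gas phase, raises the barrier, counted from the separated molecules, by 4.5 kcal/mol. The last comparison is this: going from B3LYP-D3(BJ)/def2-SVP to ωB97X-D/def2-TZVP//B3LYP-D3(BJ)/def2-SVP, in electronic energy in the gas phase, raises the barrier, counted from the separated molecules, by 6.1 kcal/mol.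

What does a surrounding continuum do? At B3LYP-D3(BJ)/def2-SVP, in electronic energy, a conductor-like polarizable continuum model of acetonitrile in place of the gas phase moves the barrier, counted from the separated molecules, by 0.2 kcal/mol: the two values count as about the same, while at B3LYP-D3(BJ)/def2-SVP, in electronic energy, the SMD (solvation model based on density) continuum model of acetonitrile in place of the gas phase raises the barrier, counted from the separated molecules, by 1.3 kcal/mol. The second medium comes next: at B3LYP-D3(BJ)/def2-SVP, in electronic energy, a conductor-like polarizable continuum model of toluene in place of the gas phase moves the barrier, counted from the separated molecules, by 0.0 kcal/mol: the two values count as about the same, while at B3LYP-D3(BJ)/def2-SVP, in electronic energy, the SMD (solvation model based on density) continuum model of toluene in place of the gas phase raises the barrier, counted from the separated molecules, by 2.5 kcal/mol.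

Where does the step lead? The path closes with a reaction energy of -29.7 kcal/mol in electronic energy between the minima at the two ends of the path at ωB97M-V/def2-TZVP//B3LYP-D3(BJ)/def2-SVP in the gas phase. The same path has a reaction energy of -28.7 kcal/mol in electronic energy between the minima at the two ends of the path at B3LYP-D3(BJ)/def2-SVP in the gas phase. The separate molecules have a reaction energy of -35.3 kcal/mol in electronic energy between the separate, relaxed molecules of the two sides at ωB97M-V/def2-TZVP//B3LYP-D3(BJ)/def2-SVP in the gas phase. The blind forecast of -32.0 kcal/mol for the reaction energy in electronic energy between the separate, relaxed molecules of the two sides at ωB97M-V/def2-TZVP//B3LYP-D3(BJ)/def2-SVP in the gas phase lies 3.3 kcal/mol over the calculated value.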